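`C[C@:4]1(c2cc(F)cc(F)c2)[CH:3]=[CH:6][CH2:7][S:1]1(=O)=O`

Let us start with the ring on the board. C4 carries a methyl group and a phenyl ring bearing two fluorines, and C4 is also bonded to S1, which holds two oxygens. The other carbon on S1 is C7, a bare methylene. Between C4 and C7 stand C3 and C6, joined by a double bond. The ring has five atoms.

Here is the step as drawn: `C[C@:4]1(c2cc(F)cc(F)c2)[CH:3]=[CH:6][CH2:7][S:1]1(=O)=O>>C/[C:4](c1cc(F)cc(F)c1)=[CH:3]/[CH:6]=[CH2:7].O=[S:1]=O`.

As drawn, from left to right, this step is a cheletropic loss of sulfur dioxide from a 3-sulfolene to a diene.

Two bonds break, C4-S1 and C7-S1. C3-C6 drops to a single bond. C4-C3 rises to a double bond and C6-C7 rises to a double bond.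

What would one expect from these structures alone? The forecaster reasoned that both carbon-sulfur bonds would break in a single event, and it pictured one saddle with no intermediate. The forecaster argued that stretching C4-S1 would build partial radical or cationic character at C4. The methyl group and the aryl ring should stabilise that character. As a bare methylene C7 would get no such help. The forecaster concluded that C4-S1 should be the weaker bond and should change before C7-S1. The two fluorines were expected to temper the stabilisation slightly. The forecaster expected the methyl and aryl groups still to bring the barrier below that of the unsubstituted ring. The forecaster reasoned that losing a stable small molecule and gaining conjugation would release energy. It concluded that the transition state would be central.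

Now we turn to the calculation. What follows is electronic energy at B3LYP-D3(BJ)/def2-SVP in the gas phase wherever nothing else is named, with each barrier counted from the minimum at the reactant end of the path. Bond orders are Wiberg bond orders in the IAO basis.

We keep our eye on S1 and its bonds to C4 and C7. At 25% of the stretch of the path in which the bonds change the electronic energy at B3LYP-D3(BJ)/def2-SVP in the gas phase is 11.0 kcal/mol above the minimum at the reactant end of the path, with C4-S1 at 2.21 Å (bond order 0.48), C7-S1 at 1.93 Å (0.67).

Where on this stretch does the saddle lie? The transition state lies at 52% of the stretch of the path in which the bonds change. The blind forecast that the transition state would be central holds: judged by how far the bond changes have come, the transition state is central.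

The climb to that saddle is a barrier in electronic energy above the minimum at the reactant end of the path at B3LYP-D3(BJ)/def2-SVP in the gas phase that comes to 18.1 kcal/mol. Beside it stands a barrier in electronic energy above the minimum at the reactant end of the path at ωB97M-V/def2-TZVP//B3LYP-D3(BJ)/def2-SVP in the gas phase that comes to 32.3 kcal/mol. The blind forecast of 30.0 kcal/mol for the barrier in electronic energy above the minimum at the reactant end of the path at B3LYP-D3(BJ)/def2-SVP in the gas phase came out 11.9 kcal/mol too high.

Do the two carbon-sulfur bonds change together or one after the other? C4-S1 reaches half of its change at 41% of the stretch of the path in which the bonds change, and C7-S1 reaches half of its change at 52% of that stretch. The blind forecast that C4-S1 would change before C7-S1 along the path has the numbers leaning in its favour: they put C4-S1 ahead, though not by enough on every measure for a firm call. The forecast that the path would run in one stage holds: the path has a single stage.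

Back to S1 and its bonds to C4 and C7. At 99% of the stretch of the path in which the bonds change the electronic energy at B3LYP-D3(BJ)/def2-SVP in the gas phase is 8.2 kcal/mol above the minimum at the reactant end of the path, with C4-S1 at 2.83 Å (bond order 0.05), C7-S1 at 2.83 Å (0.06).

The point at 99% of that stretch is not the path's end: its energy stands 9.4 kcal/mol above the minimum at the product end of the path. The calculation gives a -1.2 kcal/mol reaction energy in electronic energy between the minima at the two ends of the path at B3LYP-D3(BJ)/def2-SVP in the gas phase. B3LYP-D3(BJ)/def2-SVP puts this step's reaction energy too low: on the same geometries ωB97M-V/def2-TZVP gives +10.5 kcal/mol. In electronic energy the step is therefore uphill, not downhill.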